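`Fc1cccc([N:9]=[N+:3]=[N-:2])c1.C[C:6]1=[CH:4]C1`

Two bonds form, N9-C6 and N2-C4, and they join the two end nitrogens of the azide to the two alkene carbons of the cyclopropene. In the same step N9-N3 drops to a single bond and C6-C4 drops to a single bond. No atom leaves: both molecules end up whole in one product.

The azide is `[N-:2]=[N+:3]=[N:9]c1cccc(F)c1`, a benzene ring with two substituents set meta to each other, a fluorine and the azide chain. Its three nitrogens run from N9, the one attached to the ring, through N3, which carries the formal positive charge, to the terminal N2, which carries the formal negative charge.

The partner is `C[C:6]1=[CH:4]C1`, a three-membered carbon ring with a double bond between C6 and C4 and a methylene carbon as its third corner. C6 bears a methyl group and no hydrogen, while C4 bears one hydrogen. The two alkene carbons are therefore different as drawn.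

The product is `C[C@:6]12C[C@H:4]1[N:2]=[N:3][N:9]2c1cccc(F)c1`, in which two rings share C6 and C4. The five-membered ring, a triazoline, runs through N9, N3, N2, C4 and C6, and it has its double bond between N2 and N3. The three-membered ring is still there, made up of C6, C4 and the methylene carbon. The fluorinated aryl group stays on N9, which now has three single bonds, to the aryl carbon, N3 and C6. The methyl group stays on C6, which is now a quaternary carbon. C4 keeps its hydrogen. The aryl group and the methyl group therefore stand on neighbouring ring atoms, and the fluorine remains meta to the ring nitrogen. The product is drawn with no formal charges.

For this reaction's class there is a card, counted over 52 reactions that we computed ourselves; as drawn, each is a 1,3-dipolar cycloaddition of an azide to an alkene, and each has a path that joins its two ends; all of them pair an azide with a cyclopropene. At ωB97M-V/def2-TZVP//B3LYP-D3(BJ)/def2-SVP in the gas phase, all energies are electronic; a barrier counts from the separated molecules. Eight of ten barriers of the card lie between 13.7 kcal/mol and 15.8 kcal/mol; the median is 14.8 kcal/mol. As an estimate for a member left out, the median of the others has a mean absolute error of 0.9 kcal/mol; for 90% of the members it lies within two kcal/mol. Made without this reaction, the estimate is 14.7 kcal/mol. The calculation gives a barrier of 15.0 kcal/mol. This barrier lies inside the span in which eight of ten of the card's barriers lie. The estimate is 0.3 kcal/mol too low; this miss is smaller than the card's mean error, 0.9 kcal/mol. At the saddle point, N9-C6 measures 2.21 Å to 2.31 Å in eight of ten of the card's reactions, 2.25 Å by the card's estimate and 2.33 Å in the calculation; N2-C4 measures 2.19 Å to 2.26 Å in eight of ten of the card's reactions, 2.23 Å by the card's estimate and 2.18 Å in the calculation. By how far its bonds have changed, this is an early transition state.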